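We start from the bonds that are made and broken, in the step as drawn: `COC(OC)[CH2:5][C:8](C)(C)[S@:6](C)=[O:2]>>COC(OC)[CH:5]=[C:8](C)C.C[S:6][OH:2]`. Three bonds are drawn as changing: H5-C5 breaks, C8-S6 breaks, H5-O2 forms. C5-C8 rises to a double bond, and S6-O2 drops to a single bond. Look at the left side. C5 carries H5 and is bonded to C8 and to the carbon with the two methoxy groups. C8 bears two methyl groups and S6, and S6 bears a methyl group and O2. On the right we have two molecules, `COC([CH:5]=[C:8](C)C)OC` and `C[S:6][OH:2]`. In the second, O2 holds the former H5 and stays on S6.

As drawn, from left to right, this step is a sulfoxide syn elimination.

How high is the saddle point on the way from `COC(CC(C)(C)[S@](C)=O)OC`? And when we say the barrier, which number do we mean: which kind of energy, and counted from where?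

To fix common ground, here the level is ωB97M-V/def2-TZVP//B3LYP-D3(BJ)/def2-SVP in the gas phase, energies are told in electronic energy and a barrier is measured from the reactant at its lowest located minimum, save where something else is named. The calculation gives a 33.0 kcal/mol barrier in electronic energy above the reactant at its lowest located minimum at ωB97M-V/def2-TZVP//B3LYP-D3(BJ)/def2-SVP in the gas phase.

Let us keep this saddle point in view and change only what we call energy. Zero-point energy comes next, and with it we write a 29.3 kcal/mol barrier in electronic energy with zero-point energy above the reactant at its lowest located minimum at ωB97M-V/def2-TZVP//B3LYP-D3(BJ)/def2-SVP in the gas phase. Seen as a shift, the barrier, counted from the reactant at its lowest located minimum, falls by 3.7 kcal/mol when electronic energy with zero-point energy takes the place of electronic energy at B3LYP-D3(BJ)/def2-SVP in the gas phase. The enthalpy of activation is the difference in enthalpy between the transition state and the reactant, the heat taken up in reaching the saddle point at constant pressure. Enthalpy then stands as a 29.3 kcal/mol barrier in enthalpy above the reactant at its lowest located minimum at ωB97M-V/def2-TZVP//B3LYP-D3(BJ)/def2-SVP in the gas phase. Counted as a shift, the barrier, counted from the reactant at its lowest located minimum, falls by 3.7 kcal/mol when enthalpy takes the place of electronic energy at B3LYP-D3(BJ)/def2-SVP in the gas phase.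

Free energy is the next line on the board, and there we have a 29.5 kcal/mol barrier in free energy (harmonic, 1 atm) above the reactant at its lowest located minimum at ωB97M-V/def2-TZVP//B3LYP-D3(BJ)/def2-SVP in the gas phase. As a shift, the barrier, counted from the reactant at its lowest located minimum, falls by 3.5 kcal/mol when free energy (harmonic, 1 atm) takes the place of electronic energy at B3LYP-D3(BJ)/def2-SVP in the gas phase. Then come the low modes, and treated after Grimme they give a 29.2 kcal/mol barrier in free energy (low modes after Grimme, 1 atm) above the reactant at its lowest located minimum at ωB97M-V/def2-TZVP//B3LYP-D3(BJ)/def2-SVP in the gas phase. In shift form, the barrier, counted from the reactant at its lowest located minimum, falls by 3.8 kcal/mol when free energy (low modes after Grimme, 1 atm) takes the place of electronic energy at B3LYP-D3(BJ)/def2-SVP in the gas phase. The standard state is the final item in this column. Going over to the other one, we write a 29.5 kcal/mol barrier in free energy (harmonic, 1 M) above the reactant at its lowest located minimum at ωB97M-V/def2-TZVP//B3LYP-D3(BJ)/def2-SVP in the gas phase. With the low modes after Grimme, we write a 29.2 kcal/mol barrier in free energy (low modes after Grimme, 1 M) above the reactant at its lowest located minimum at ωB97M-V/def2-TZVP//B3LYP-D3(BJ)/def2-SVP in the gas phase.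

That leaves the question of the zero. Every count so far has started from the zero we fixed at the outset. The minimum at the reactant end of the path is a starting point of its own. Counting from that minimum, we have a 32.7 kcal/mol barrier in electronic energy above the minimum at the reactant end of the path at ωB97M-V/def2-TZVP//B3LYP-D3(BJ)/def2-SVP in the gas phase.

Where does the step lead? We find a 9.2 kcal/mol reaction energy in electronic energy between the minima at the two ends of the path at ωB97M-V/def2-TZVP//B3LYP-D3(BJ)/def2-SVP in the gas phase. We note a 0.8 kcal/mol reaction energy in electronic energy between the minima at the two ends of the path at B3LYP-D3(BJ)/def2-SVP in the gas phase.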